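Bonds first, for this meeting of an aldehyde on a chlorinated indole with an iridium hydride: `Clc1ccc(Cn2cc([CH:3]=[O:5])c3cc(Cl)ccc32)cc1.[IrH+:1]<-1<-2<-3<-45(<-[NH2:6]CC[N:4]5S(=O)(C)=O)<-[c]5(C)[c]4(C)[c-]1([c]3(C)[c]52C)C>>Clc1ccc(Cn2cc([CH2:3][OH:5])c3cc(Cl)ccc32)cc1.[Ir+:1]<-1<-2<-3<-45(<-[c]6([c]1([c]4([c-]3([c]26C)C)C)C)C)[N:4](CC[NH:6]5)S(=O)(=O)C`. In the drawing C3-H1 and O5-H6 form while Ir1-H1 and N6-H6 break. The step is a transfer of two hydrogens, one from iridium and one from nitrogen, to a carbonyl group. The ligands of Ir1 at the start include pentamethylcyclopentadienyl and a mesylated ethylenediamine. Beside those ligands, hydride H1 sits on Ir1, and N6 carries H6, while N4 carries the sulfonyl group. On the partner, C3 hangs on the indole ring, whose nitrogen carries a chlorobenzyl group. The whole is neutral, as the charges drawn on the metal and on its ring cancel. OrbMol v2 (a neural network potential) supplied both geometries and energies. At the start and at the end the two molecules make up one complex. The aromatic ring on C3 points away from the ring ligand of Ir1, and the opposite arrangement was not computed.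

The forecaster was given the structures, the type of step, the method and a remark on the start, but no number. The forecaster pictured hydride H1 on the electron-rich iridium, pushed by the ring ligand, moving to C3 while the acidic proton on N6 bonded to O5, in one concerted outer-sphere shift with hydride running ahead of proton. It reasoned that a hydrogen bond from N6-H6 to O5 would organise the pair and sink the starting minimum, making the climb larger than one counted from separated partners. It judged the aldehyde a poor acceptor, as the indole nitrogen pushed density through the ring into the carbonyl and reduction gave up that push-pull conjugation. The mesyl group on N4 seemed to weaken hydride donation a little while helping the electron-poor product through the sulfonamide nitrogen, and N6 was set to become an amido donor to iridium. Steric strain from the ring methyls was judged mild. It expected the step to run mildly uphill, with the metal hydride and the conjugation lost and some return from the new alcohol bonding by hydrogen to the amido nitrogen, and it reasoned that an uphill step pointed to a somewhat late saddle point.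

OrbMol v2 was fitted to ωB97M-V/def2-TZVPD, and a small network taught at that level on similar steps corrected the electronic energies. Electronic energies contain no zero-point energy, and a hydrogen moves in this step. The scale is gas-phase electronic energy, from the starting minimum. The climb comes to a barrier of 26.1 kcal/mol. Just one starting arrangement and conformer of the partners was followed. The guess for the barrier, 14.0 kcal/mol, proved 12.1 kcal/mol too low. The step ends 5.3 kcal/mol above its start. The guess of 5.0 kcal/mol for end minus start proved 0.3 kcal/mol too low. The end form faces a return barrier of 20.8 kcal/mol. Just this step of the cycle was calculated.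

Now the geometry. The hydride still bridges metal and carbon at the transition state, nearer to carbon, while the proton is on the move. Ir1-H1 is 1.59 Å in the reactant form and 1.85 Å in the transition state. The guess for Ir1-H1 at the saddle, 1.74 Å, was 0.11 Å too short. At the transition state C3-H1 is 1.25 Å, in the product form 1.10 Å. On C3-H1 at the saddle the forecaster gave 1.50 Å, which is 0.25 Å too long. The proton side comes next in these notes. N6-H6 runs from 1.02 Å in the reactant form to 1.20 Å in the transition structure. In the product form O5-H6 reads 0.98 Å. The saddle-point length of O5-H6 is left out, as the method fixes it less well. Then the carbonyl and the chelate. O5-C3 reads 1.33 Å at the saddle point, against 1.22 Å in the reactant form and 1.42 Å in the product form. At the transition state Ir1-N6 comes to 2.09 Å; it is 2.14 Å in the reactant form and 1.98 Å in the product form. Ir1-N4 is 2.14 Å in the reactant form, 2.08 Å at the transition state and 2.01 Å in the product form. Last, the two angles. The angle Ir1-H1-C3 measures 149° in the transition state. The angle N6-H6-O5 measures 164° at the saddle.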